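In `FC(F)(F)O[CH2:1][C:7][Cl:8]>>FC(F)(F)O/[CH:1]=[CH:7]\[Cl:8]`, H1-C7 forms. H1-C1 breaks. As drawn, from left to right, this step is a 1,2-shift of hydrogen in a singlet carbene. The molecule on the left is a carbene whose divalent carbon, C7, has two bonded partners: C1 and the chlorine atom Cl8. C1 is a methylene carbon; it carries H1, a second hydrogen, and the oxygen of a trifluoromethoxy group, whose own carbon bears three fluorine atoms. The molecule on the right is an ether and a chloroalkene. In it C7 has three partners, namely C1, Cl8 and the former H1, and C1 has the oxygen and one hydrogen beside C7. C1-C7 rises to a double bond. The drawing sets the oxygen on C1 and the chlorine atom Cl8 on C7 cis across that double bond. Electronic energies in the gas phase are used throughout; one set of geometries, optimised at B3LYP-D3(BJ)/def2-SVP, serves both levels; by reaction energy is meant the difference between the reactant and the product, each at its lowest located minimum. From B3LYP-D3(BJ)/def2-SVP to B3LYP-D3(BJ)/def2-TZVP this step's reaction energy goes from -60.0 kcal/mol to -58.1 kcal/mol; that is a shift of +1.9 kcal/mol. In this class, with 117 steps counted, the shift has its median at +1.5 kcal/mol; +0.7 kcal/mol to +2.2 kcal/mol holds eight of ten; this step is among those counted and lies inside that span. With a further step of this class in hand, the reaction energy at B3LYP-D3(BJ)/def2-TZVP is estimated as the one at B3LYP-D3(BJ)/def2-SVP plus 1.5 kcal/mol, usually to within 0.8 kcal/mol (how far the span above reaches from its median); such a margin covers the move from one level to the other and says nothing of the error left at the second. Worked on this step, -60.0 kcal/mol plus 1.5 kcal/mol makes -58.5 kcal/mol; at B3LYP-D3(BJ)/def2-TZVP the calculation gives -58.1 kcal/mol, 0.4 kcal/mol away, inside the margin.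

How often such an estimate holds was counted on some computed cases of the class; for further cases it may hold less often.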